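What can be read from `Fc1ccc([N:1]=[N+:5]=[N-:4])cc1.C[C:8](CC#N)=[CH2:6]>>C[C@@:8]1(CC#N)[N:1](c2ccc(F)cc2)[N:5]=[N:4][CH2:6]1` alone? The forecaster reasoned that the double bond here should be slow to react, since it bears no strong acceptor. It reasoned that the cyano group should pull only mildly, since one carbon stands between it and the double bond. The forecaster expected the methyl group on C8 to stand in the way at the very atom that must bond to N1. The forecaster concluded that these features should all tell on the barrier, with part of the cost of bringing two molecules together already paid in the reference complex. And the saddle point itself, what should it look like? The forecaster expected N4-C6 to be the shorter forming bond, with the methylene carbon C6 easy to reach and C8 harder to reach. The forecaster concluded that the saddle point would be early, since both forming bonds should stay long and the ring should remain far from closed.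

Now to what the drawing settles. As drawn, from left to right, this step is a 1,3-dipolar cycloaddition of an azide to an alkene. Partner A is `[N-:4]=[N+:5]=[N:1]c1ccc(F)cc1`, which bears N1, N4 and N5, and partner B is `[CH2:6]=[C:8](C)CC#N`, which bears C6 and C8. N1 carries the fluorophenyl ring and stands at one end of the azide chain, with N5 in the middle and N4 at the other end. C6 is the methylene end of the double bond, and C8 carries a methyl group and a cyanomethyl group. N1-C8 and N4-C6 form, so a ring of five atoms closes.

What lies between the two ends of the path? The path has a single stage, and its saddle point carries a single imaginary frequency of 386i cm-1. How long are the forming bonds at that point? The optimised structure has N1-C8 measuring 2.21 Å at the transition state. The forecast of 2.50 Å for N1-C8 is 0.29 Å longer than the calculated value. For the bond at C6, the computed geometry has N4-C6 measuring 2.06 Å. The forecast of 2.25 Å for N4-C6 is 0.19 Å longer than the calculated value.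

Lengths alone leave open what the electrons have done, and two terms need fixing before that can be asked: by bond order is meant the Wiberg bond order in the IAO basis, by charge the IAO charge, at B3LYP-D3(BJ)/def2-SVP. How far have the new bonds come? The forming pair stands at a bond order of 0.29 for N1-C8 at the transition state and a bond order of 0.42 for N4-C6. N1-C8 has covered 31% of the way to its product bond order, and N4-C6 has covered 42% of the way to its product bond order. On average the two forming bonds stand at 36% of their change in bond order. Among the bonds already drawn, the same structure has a bond order of 1.37 for N1-N5, a bond order of 1.49 for C8-C6 and a bond order of 2.08 for N4-N5. The forming pair comes with a synchronicity of 0.85 at the transition state. The blind forecast that the transition state would be early holds: the saddle point is early.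

What does reaching this point cost, and who pays? The energies need their setting first: the setting, unless another is named: free energy (low modes after Grimme, 1 M), ωB97M-V/def2-TZVP//B3LYP-D3(BJ)/def2-SVP, the gas phase, with a barrier measured from the complex of the two partners. On the question of who pays, the electronic distortion energy of partner A at B3LYP-D3(BJ)/def2-SVP in the gas phase, 23.7 kcal/mol, is larger than that of partner B, 9.8 kcal/mol. With the attraction between the partners counted in, the 23.7 kcal/mol of electronic energy to distort partner A, the 9.8 kcal/mol of electronic energy to distort partner B and the electronic interaction energy of -21.3 kcal/mol between them add up to the barrier of 12.2 kcal/mol in electronic energy above the separated molecules at B3LYP-D3(BJ)/def2-SVP in the gas phase. Do the frontier orbitals single out one pairing of the partners? The gap from the HOMO of partner A to the LUMO of partner B at B3LYP-D3(BJ)/def2-SVP, 6.3 eV, and the gap from the HOMO of partner B to the LUMO of partner A at B3LYP-D3(BJ)/def2-SVP, 6.2 eV, are about the same. And what separates the two ends of the path? Over the whole step comes a -15.8 kcal/mol reaction energy at ωB97M-V/def2-TZVP//B3LYP-D3(BJ)/def2-SVP in the gas phase, in free energy (low modes after Grimme, 1 M), between the minima at the two ends of the path.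

That leaves the height of the climb in free energy. The step has to pay a 28.0 kcal/mol barrier at ωB97M-V/def2-TZVP//B3LYP-D3(BJ)/def2-SVP in the gas phase, in free energy (low modes after Grimme, 1 M), above the complex of the two partners. The blind forecast of 27.0 kcal/mol for the barrier in free energy (low modes after Grimme, 1 M) above the complex of the two partners at ωB97M-V/def2-TZVP//B3LYP-D3(BJ)/def2-SVP in the gas phase lies 1.0 kcal/mol under the calculated value and counts as a hit.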